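The question is how high the barrier of the step `Br[C@H:5]1[CH:9]=[CH:6][O:7]1>>Br/[CH:5]=[CH:9]/[CH:6]=[O:7]` comes out at each level of theory, with the geometries taken from one level throughout.

The bromine atom sits on C5, and C5 also carries one hydrogen, the ring oxygen O7 and the ring carbon C9. The ring as drawn has four atoms: C5, C9, C6 and O7. C9 and C6 are joined by a double bond, each of them bears one hydrogen, and O7 closes the ring from C6 back to C5. On the right of the arrow the ring is gone, and an open chain runs from the bromine through C5, C9 and C6 to O7.

The step drawn here, read from left to right, is a four-electron ring opening of a 2H-oxete.

O7-C5 breaks. O7-C6 rises to a double bond and C9-C5 rises to a double bond, while C6-C9 drops to a single bond.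

The saddle point and the minima on both sides were optimised at B3LYP-D3(BJ)/def2-SVP in the gas phase, and every other level is a single point on those geometries. How high is the saddle point above the reactant at that level? What do the other levels give for this saddle point, and what do they give for the energy of the whole step? How far does each barrier lie from the one at the geometry's own level?

Barriers are counted from the reactant at its lowest located minimum; unless something else is named they are given in electronic energy, in the gas phase, at B3LYP-D3(BJ)/def2-SVP. The geometry's own level arrives at a barrier in electronic energy above the reactant at its lowest located minimum at B3LYP-D3(BJ)/def2-SVP in the gas phase that comes to 19.3 kcal/mol. The first single point brings a barrier in electronic energy above the reactant at its lowest located minimum at B3LYP/6-31G(d)//B3LYP-D3(BJ)/def2-SVP in the gas phase that comes to 19.3 kcal/mol. The second shows a barrier in electronic energy above the reactant at its lowest located minimum at B3LYP/def2-SVP//B3LYP-D3(BJ)/def2-SVP in the gas phase that comes to 19.4 kcal/mol. With the dispersion term on the first basis set, the calculation has a barrier in electronic energy above the reactant at its lowest located minimum at B3LYP-D3(BJ)/6-31G(d)//B3LYP-D3(BJ)/def2-SVP in the gas phase that comes to 19.1 kcal/mol. The next single point in the series yields a barrier in electronic energy above the reactant at its lowest located minimum at B3LYP-D3(BJ)/def2-TZVP//B3LYP-D3(BJ)/def2-SVP in the gas phase that comes to 18.0 kcal/mol. The series ends with a barrier in electronic energy above the reactant at its lowest located minimum at PBE0-D3(BJ)/def2-TZVP//B3LYP-D3(BJ)/def2-SVP in the gas phase that comes to 21.8 kcal/mol.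

Now the two ends of the step, with the saddle point left aside. The geometry's own level yields a reaction energy in electronic energy between the separate, relaxed molecules of the two sides at B3LYP-D3(BJ)/def2-SVP in the gas phase that comes to -29.7 kcal/mol. The first single point has a reaction energy in electronic energy between the separate, relaxed molecules of the two sides at B3LYP/6-31G(d)//B3LYP-D3(BJ)/def2-SVP in the gas phase that comes to -28.8 kcal/mol. The second arrives at a reaction energy in electronic energy between the separate, relaxed molecules of the two sides at B3LYP/def2-SVP//B3LYP-D3(BJ)/def2-SVP in the gas phase that comes to -29.7 kcal/mol. The series continues with a reaction energy in electronic energy between the separate, relaxed molecules of the two sides at B3LYP-D3(BJ)/6-31G(d)//B3LYP-D3(BJ)/def2-SVP in the gas phase that comes to -28.8 kcal/mol. Next stands a reaction energy in electronic energy between the separate, relaxed molecules of the two sides at B3LYP-D3(BJ)/def2-TZVP//B3LYP-D3(BJ)/def2-SVP in the gas phase that comes to -30.5 kcal/mol. The final entry is a reaction energy in electronic energy between the separate, relaxed molecules of the two sides at PBE0-D3(BJ)/def2-TZVP//B3LYP-D3(BJ)/def2-SVP in the gas phase that comes to -25.1 kcal/mol.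

That leaves the distance of each barrier from the geometry's own level, taken in the same order as before. Going from B3LYP-D3(BJ)/def2-SVP to B3LYP/6-31G(d)//B3LYP-D3(BJ)/def2-SVP, in electronic energy in the gas phase, moves the barrier, counted from the reactant at its lowest located minimum, by 0.0 kcal/mol, which counts as about the same. For the dispersion term itself, at B3LYP-D3(BJ)/def2-SVP, in electronic energy, the D3(BJ) dispersion term moves the barrier, counted from the reactant at its lowest located minimum, by 0.2 kcal/mol, which counts as about the same. Next in the series, going from B3LYP-D3(BJ)/def2-SVP to B3LYP-D3(BJ)/6-31G(d)//B3LYP-D3(BJ)/def2-SVP, in electronic energy in the gas phase, moves the barrier, counted from the reactant at its lowest located minimum, by 0.2 kcal/mol, which counts as about the same. Then, going from B3LYP-D3(BJ)/def2-SVP to B3LYP-D3(BJ)/def2-TZVP//B3LYP-D3(BJ)/def2-SVP, in electronic energy in the gas phase, lowers the barrier, counted from the reactant at its lowest located minimum, by 1.3 kcal/mol. Finally, going from B3LYP-D3(BJ)/def2-SVP to PBE0-D3(BJ)/def2-TZVP//B3LYP-D3(BJ)/def2-SVP, in electronic energy in the gas phase, raises the barrier, counted from the reactant at its lowest located minimum, by 2.5 kcal/mol.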